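I start with the groups next to the metal. The step reads: `[Ru:4]<-1(<-[CH:1](=[CH2:6]1)[C@H]1[C@@H](C[C@H]2[C@@H]1CC(CCCCC(O)=O)=C2)O)(=[CH:5]C)([Cl:3])(<-[C]1N(C=CN1c1c(cc(C)cc1C)C)c1c(cc(C)cc1C)C)[Cl:2]>>[Ru:4]1([C@@H:1]([C@@H]2[C@@H]3[C@H](C[C@H]2O)C=C(CCCCC(=O)O)C3)[CH2:6][C@@H:5]1C)([Cl:2])(<-[C]1N(c2c(C)cc(C)cc2C)C=CN1c1c(C)cc(C)cc1C)[Cl:3]`. In the starting complex Ru4 bears a dimesityl imidazolylidene carbene and two chloride ligands. Ru4 also holds an ethylidene through C5, with a methyl group on that carbon, and a vinyl group side-on through C1 and C6. C1 carries a fused pair of five-membered rings with a hydroxyl group and a carboxylic acid side chain. What happens here is a cycloaddition of a bound alkene to a ruthenium-carbon double bond. In the drawing C5-C6 forms; the side-on hold of the alkene gives way to a bond from C1 to Ru4. I get a four-membered ring of Ru4, C1, C6 and C5. This is one step of the cycle, from a complex taken as formed. At the end C6 touches Ru4, though no bond is drawn. A neural network potential named OrbMol v2 gave both energies and geometries; OrbMol v2 imitates ωB97M-V/def2-TZVPD, and a small network taught at that level on similar steps corrected energies and geometries alike. The complex was taken as a singlet throughout. Zero-point energy is left out of the electronic energies.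

The forecaster had the structures, the type of step, the method and a remark on the start, and no number. The forecaster judged the dimesityl carbene a strong donor that kept the metal electron-rich and favoured the compact four-membered ring, with that ring in the basal plane. It reasoned that closure needed little electronic reorganisation, as the carbene carbon C5 was electrophilic and the alkene terminus C6 was an unhindered methylene, the least crowded place for the new bond. It saw the cost as mainly steric and geometric, for both metal-bound ring carbons carried substituents, a methyl group on C5 and the bulky bicyclic unit with its hydroxyl group on C1. It argued that both groups were pressed toward the mesityl rings and chlorides, which made this step less favourable than the parent ethylene case, raised the barrier modestly and eroded the exothermicity. It also allowed for the rotation of the ethylidene into alignment with the alkene, though it judged that the starting minimum probably had much of this arrangement already. It expected a low barrier and, with a pi bond and a metal-carbon pi interaction traded for sigma bonds and the crowding offsetting the gain, committed to a slightly downhill result. It placed the saddle point fairly early to central, with C5-C6 still long.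

Now I turn to the calculation. What does the ring formation cost? Energies are gas-phase electronic energy, measured from the starting form. I read a 1.3 kcal/mol barrier. A single starting conformer underlies the barrier. For the barrier the forecast was 6.5 kcal/mol, 5.2 kcal/mol too high. The profile also holds 4.0 kcal/mol for the reverse step. Where does the end sit? The second minimum sits 2.7 kcal/mol below the first. On the end minus the start the forecaster said -1.5 kcal/mol, which is 1.2 kcal/mol too high. One barrier of the step, forward or back, lies near the method's error.

Next I walk through the geometry. I take the old alkene bond first. How far has C1-C6 stretched? C1-C6 is 1.36 Å in the first minimum, 1.41 Å in the transition state and 1.57 Å in the second minimum. I turn to the metal. How does C1 tie in? At the saddle point Ru4-C1 is 2.16 Å, in the second minimum 1.97 Å. And C6? Ru4-C6 is 2.28 Å in the transition state and 2.19 Å in the second minimum. What happens to the old double bond between Ru4 and C5? Ru4-C5 is 1.84 Å at the saddle point, against 1.81 Å in the first minimum and 1.94 Å in the second minimum. What do the chlorides do? At the saddle point the angle Cl2-Ru4-Cl3 comes to 175°; it is 172° in the first minimum and 177° in the second minimum. Last comes the bond I care about. How far along is it? C5-C6 goes from 2.10 Å at the saddle to 1.59 Å in the second minimum. On C5-C6 at the saddle the forecaster said 2.15 Å, which is 0.05 Å too long.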